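`[CH2:3]=[N+:2]=[N-:8].c1coc([C:9]#[CH:7])n1>>c1coc([C:9]2=[CH:7][CH2:3][N:2]=[N:8]2)n1`

`[CH2:3]=[N+:2]=[N-:8].N#CC[C:9]#[CH:7]>>N#CC[C:9]1=[CH:7][CH2:3][N:2]=[N:8]1`

Read from left to right, both reactions drawn here are of one class: each is a 1,3-dipolar cycloaddition of a diazo compound to an alkyne.

The oxazol-2-yl member and the cyanomethyl member differ in a single group, the one on C9 of the alkyne. In the oxazol-2-yl member that group is an oxazole ring of five atoms, with one oxygen and one nitrogen, joined to C9 through the ring carbon that stands between those two heteroatoms. In the cyanomethyl member it is a methylene carbon that carries a cyano group. The other partner is diazomethane in both members, a chain of C3, N2 and N8 with a formal positive charge on N2 and a formal negative charge on N8. Each alkyne is a terminal one: C7 carries a hydrogen and is triply bonded to C9. The same two bonds form in both reactions, C3-C7 and N8-C9, and none breaks. C3-N2 drops to a single bond, and C7-C9 is a double bond in the product. The changed group stands directly on C9, an atom of a forming bond. Each product is a five-membered ring of C3, N2, N8, C9 and C7, with a double bond between the two nitrogens and C3 as its methylene, and it keeps the group on C9.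

The numbers compared are electronic energies at B3LYP-D3(BJ)/def2-SVP; the zero of both barriers is the separated molecules; each structure is the one optimised in the gas phase, with the solvent model added by a single-point calculation; gaps of 1.0 kcal/mol or less are left uncalled. The barriers in the gas phase are 10.7 kcal/mol for the oxazol-2-yl member and 11.0 kcal/mol for the cyanomethyl member; with 0.3 kcal/mol between the two, the barriers are too close to call. In a conductor-like polarizable continuum model of toluene, the oxazol-2-yl member has a barrier of 10.4 kcal/mol and the cyanomethyl member one of 11.7 kcal/mol, a gap of 1.3 kcal/mol with the oxazol-2-yl member as the lower. From the gas phase to the conductor-like model of toluene the oxazol-2-yl member's barrier moves by -0.3 kcal/mol and the cyanomethyl member's by +0.7 kcal/mol; taken as the cyanomethyl member's barrier less the oxazol-2-yl member's, the gap is +0.3 kcal/mol in the gas phase and +1.3 kcal/mol in the conductor-like model of toluene, a move of 1.0 kcal/mol. Over 326 counted pairs, made of 312 reactions of this class, 0.9 kcal/mol is the median size of a barrier's move and 0.3 kcal/mol that of a gap's; eight of ten gaps move by 0.7 kcal/mol or less; among the 225 pairs with a called gap in the gas phase the order is the same in the conductor-like model of toluene for 211, the other way round for none and too close to call for 14; this pair is among those counted. As for a further pair of this class, carry the gap over from the gas phase to the conductor-like model of toluene unchanged and allow 0.7 kcal/mol, which covers eight cases of ten; the barriers themselves move at least twice as far: 0.9 kcal/mol in the median against 0.3 kcal/mol; how true the continuum model is lies outside these numbers. With 1.0 kcal/mol, the move of this pair's gap lies beyond the allowance of 0.7 kcal/mol; in the gas phase the two are too close to call; in the conductor-like model of toluene the oxazol-2-yl member has the lower barrier.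

How often such an estimate holds was counted on some computed cases of the class; for further cases it may hold less often.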